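`Br[C:5]#[N+:9][O-:3].C=CCOC(=O)[CH:6]=[CH2:4]`

On seeing the two structures, the forecaster thought of a three-atom unit adding across a terminal double bond next to an ester. The forecaster reasoned that the ester group pulls electron density out of that double bond and brings its empty orbital down. The main interaction was therefore expected to run from the filled orbital of the bromine-bearing molecule into the empty orbital of the acrylate. The forecaster argued that the acrylate's empty orbital would weigh mostly on the terminal carbon C4, and, mistakenly, that the filled orbital of the other molecule would weigh mostly on C5, whereas in a nitrile oxide it is largest on the oxygen. From this the forecaster inferred that the carbon-carbon contact should be the tighter of the two at the transition state, and that the oxygen contact to the ester-bearing carbon should be the longer one. For the barrier, the forecaster assumed that an alkene tuned in this way would need only a small climb from the prereaction complex. The forecaster expected a strongly exothermic ring closure with both new contacts still long at the top of the climb, and it reasoned that the transition state should therefore be early.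

Now the structures as drawn. To fix the names, partner A is `[O-:3][N+:9]#[C:5]Br`, which bears O3, C5 and N9, and partner B is `C=CCOC(=O)[CH:6]=[CH2:4]`, which bears C4 and C6. The whole change is `Br[C:5]#[N+:9][O-:3].C=CCOC(=O)[CH:6]=[CH2:4]>>C=CCOC(=O)[C@@H:6]1[O:3][N:9]=[C:5](Br)[CH2:4]1`. Two bonds form: C5-C4 forms between the bromine-bearing carbon and the methylene end of the acrylate, and O3-C6 forms between the oxygen end and the carbon that carries the ester group. The product `C=CCOC(=O)[C@H:6]1[CH2:4][C:5](Br)=[N:9][O:3]1` holds a five-membered ring with the bromine still on C5 and the allyl ester untouched outside the ring. The allyl double bond takes no part.

At the saddle point the reacting atoms form a ring of five atoms, with the ester carbonyl group s-cis to the reacting double bond, and the path has a single stage. The vibration that carries the system over the top is a single imaginary frequency of 356i cm-1. The carbon-carbon contact comes up at this point, and the optimised structure has C5-C4 at 2.23 Å at the transition state. On that distance, the forecast of 2.20 Å for C5-C4 is 0.03 Å shorter than the calculated value and counts as a hit. The oxygen contact stands beside it, with O3-C6 at 2.45 Å. The forecast of 2.45 Å for O3-C6 is exactly the calculated value and counts as a hit. For scale, the finished ring shows C5-C4 at 1.50 Å at the product end of the path and O3-C6 at 1.46 Å.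

How much bonding is there at these distances? A word on the measure: by bond order is meant the Wiberg bond order in the IAO basis, by charge the IAO charge, at B3LYP-D3(BJ)/def2-SVP. In the calculation, C5-C4 stands at 27% of its change in bond order at the transition state, and O3-C6 stands at 17% of its change in bond order. Over the pair, the two forming bonds have made 22% of their change in bond order on average. As to where the saddle point sits on the path, the blind forecast that the transition state would be early holds: the transition state is early.

What does it cost to get there? A convention is needed for the energies: barriers are counted from the complex of the two partners; unless something else is named they are given in electronic energy, in the gas phase, at ωB97M-V/def2-TZVP//B3LYP-D3(BJ)/def2-SVP. The cost of bending each molecule into shape comes apart cleanly: the electronic distortion energy of partner B at B3LYP-D3(BJ)/def2-SVP in the gas phase, 2.4 kcal/mol, is smaller than that of partner A, 12.5 kcal/mol. Against that cost stands an electronic interaction energy of -13.1 kcal/mol between the two distorted partners at the transition state at B3LYP-D3(BJ)/def2-SVP in the gas phase. At the far end of the path the computed result is a reaction energy of -49.8 kcal/mol in electronic energy between the minima at the two ends of the path at ωB97M-V/def2-TZVP//B3LYP-D3(BJ)/def2-SVP in the gas phase. The choice of functional matters for the height of the climb: the same geometry has a barrier of 10.1 kcal/mol in electronic energy above the complex of the two partners at B3LYP-D3(BJ)/def2-TZVP//B3LYP-D3(BJ)/def2-SVP in the gas phase. A second range-separated functional yields a barrier of 13.7 kcal/mol in electronic energy above the complex of the two partners at ωB97X-D/def2-TZVP//B3LYP-D3(BJ)/def2-SVP in the gas phase. The reference value for this step is a barrier of 13.0 kcal/mol in electronic energy above the complex of the two partners at ωB97M-V/def2-TZVP//B3LYP-D3(BJ)/def2-SVP in the gas phase. Set against that number, the blind forecast of 11.5 kcal/mol for the barrier in electronic energy above the complex of the two partners at ωB97M-V/def2-TZVP//B3LYP-D3(BJ)/def2-SVP in the gas phase lies 1.5 kcal/mol under the calculated value and counts as a hit.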